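`C[N+:5](=[CH2:8])[N-:6]C(=O)C(F)(F)F.C=CC[CH:2]=[CH2:1]`

Look at the atoms that react. N5 carries a methyl group, bears the formal positive charge and is double-bonded to the methylene carbon C8. Its neighbour N6 bears the formal negative charge and carries the trifluoroacetyl group, a carbonyl with a trifluoromethyl group on it. In the other molecule, C1 is the methylene end of a double bond, and C2, the other alkene carbon, carries the allyl group, whose own double bond stays as drawn. The reaction as drawn is `C[N+:5](=[CH2:8])[N-:6]C(=O)C(F)(F)F.C=CC[CH:2]=[CH2:1]>>C=CC[C@@H:2]1[N:6](C(=O)C(F)(F)F)[N:5](C)[CH2:8][CH2:1]1`.

The step drawn here, read from left to right, is a 1,3-dipolar cycloaddition of an azomethine imine to an alkene.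

Two bonds form, C8-C1 and N6-C2, and a five-membered ring of N5, N6, C2, C1 and C8 closes in the product. C8-N5 drops to a single bond, and C1-C2 drops to a single bond as well.

Where was the geometry found? The saddle point, which has the exo shape with the allyl group as reference, and the minima on both sides were optimised at B3LYP-D3(BJ)/def2-SVP in gas phase. Every other level here is a single point on those geometries. How high is the barrier at the level of the geometry, what do the other levels give for this saddle point, and how far does each stand from the first value? What follows is electronic energy at B3LYP-D3(BJ)/def2-SVP in the gas phase, with each barrier counted from the separated molecules, wherever nothing else is named.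

Start with the level of the geometry, where the climb to the saddle point comes out as a 2.7 kcal/mol barrier in electronic energy above the separated molecules at B3LYP-D3(BJ)/def2-SVP in the gas phase. The first single point gives a 2.0 kcal/mol barrier in electronic energy above the separated molecules at B3LYP-D3(BJ)/6-31G(d)//B3LYP-D3(BJ)/def2-SVP in the gas phase. A second single point yields a 6.5 kcal/mol barrier in electronic energy above the separated molecules at PBE0-D3(BJ)/def2-TZVP//B3LYP-D3(BJ)/def2-SVP in the gas phase. The third brings an 8.3 kcal/mol barrier in electronic energy above the separated molecules at ωB97X-D/6-311+G(d,p)//B3LYP-D3(BJ)/def2-SVP in the gas phase. The fourth returns a 10.5 kcal/mol barrier in electronic energy above the separated molecules at ωB97X-D/def2-TZVP//B3LYP-D3(BJ)/def2-SVP in the gas phase.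

What of the two ends of the path, the product against the separated reactants? The level of the geometry has a -48.4 kcal/mol reaction energy in electronic energy between the separate, relaxed molecules of the two sides at B3LYP-D3(BJ)/def2-SVP in the gas phase. The four single points, in the same order, start with a -48.7 kcal/mol reaction energy in electronic energy between the separate, relaxed molecules of the two sides at B3LYP-D3(BJ)/6-31G(d)//B3LYP-D3(BJ)/def2-SVP in the gas phase. Next stands a -49.7 kcal/mol reaction energy in electronic energy between the separate, relaxed molecules of the two sides at PBE0-D3(BJ)/def2-TZVP//B3LYP-D3(BJ)/def2-SVP in the gas phase. Then comes a -50.5 kcal/mol reaction energy in electronic energy between the separate, relaxed molecules of the two sides at ωB97X-D/6-311+G(d,p)//B3LYP-D3(BJ)/def2-SVP in the gas phase. The fourth is a -48.4 kcal/mol reaction energy in electronic energy between the separate, relaxed molecules of the two sides at ωB97X-D/def2-TZVP//B3LYP-D3(BJ)/def2-SVP in the gas phase.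

How far does each single point stand from the barrier at the level of the geometry? From B3LYP-D3(BJ)/def2-SVP to B3LYP-D3(BJ)/6-31G(d)//B3LYP-D3(BJ)/def2-SVP the barrier, counted from the separated molecules, moves by 0.7 kcal/mol: the two values count as about the same; both barriers are in electronic energy in the gas phase. Second in the order, from B3LYP-D3(BJ)/def2-SVP to PBE0-D3(BJ)/def2-TZVP//B3LYP-D3(BJ)/def2-SVP the barrier, counted from the separated molecules, rises by 3.8 kcal/mol; both barriers are in electronic energy in the gas phase. Third, from B3LYP-D3(BJ)/def2-SVP to ωB97X-D/6-311+G(d,p)//B3LYP-D3(BJ)/def2-SVP the barrier, counted from the separated molecules, rises by 5.6 kcal/mol; both barriers are in electronic energy in the gas phase. Fourth, from B3LYP-D3(BJ)/def2-SVP to ωB97X-D/def2-TZVP//B3LYP-D3(BJ)/def2-SVP the barrier, counted from the separated molecules, rises by 7.8 kcal/mol; both barriers are in electronic energy in the gas phase.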